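`O=[C:4]=[CH:7]Cl.C1CO[CH:3]=[CH:6]C1`

Which bonds between C3, C4, C6 and C7 have to be made and which broken is read from the drawn reaction `O=[C:4]=[CH:7]Cl.C1CO[CH:3]=[CH:6]C1>>O=[C:4]1[C@@H:7](Cl)[C@@H:3]2OCCC[C@H:6]12`. As drawn, from left to right, this step is a [2+2] cycloaddition of a ketene with an alkene to a cyclobutanone. The left side holds two molecules. The ketene `O=[C:4]=[CH:7]Cl` is a chain of oxygen, C4 and C7 joined by two double bonds; C7 carries one hydrogen and one chlorine. The alkene `[CH:6]1=[CH:3]OCCC1` is a six-membered ring of five carbons and one oxygen. Its double bond joins C3 and C6: C3 carries one hydrogen and the ring oxygen, C6 one hydrogen and a ring methylene. On the right side stands one molecule, `O=[C:4]1[C@@H:7](Cl)[C@@H:3]2OCCC[C@H:6]12`, a bicycle in which a four-membered ring and a six-membered ring share one edge. Two bonds form, C7-C3 and C4-C6. C7-C4 drops to a single bond, and C6-C3 drops to a single bond, which is the shared edge. None of the drawn bonds breaks outright. C4 is the carbonyl carbon of the new ring, flanked by C7 and C6. The chlorine on C7 and the ring oxygen on C3 stand on neighbouring ring carbons. C7, C3 and C6 are drawn with a defined configuration. By reaction energy is meant the difference between the separate, relaxed molecules of the two sides; the comparison is of electronic energies in the gas phase; the geometries come from B3LYP-D3(BJ)/def2-SVP and stay the same at both levels. The reaction energy of this step is -24.2 kcal/mol at B3LYP/def2-SVP, -30.6 kcal/mol at B3LYP-D3(BJ)/def2-SVP; that is a shift of -6.4 kcal/mol. Within the class, over 85 counted steps, the same change of level shifts the reaction energy by -6.2 kcal/mol in the median, by -7.5 kcal/mol to -5.0 kcal/mol in eight of ten; this step is among those counted and lies inside that span. Given a further step of the class, the estimate of the reaction energy at B3LYP-D3(BJ)/def2-SVP is the value at B3LYP/def2-SVP less 6.2 kcal/mol; 1.3 kcal/mol is the margin, as far as that span reaches from the median; that margin is on the change of level alone. Worked on this step, -24.2 kcal/mol less 6.2 kcal/mol makes -30.4 kcal/mol; the calculation at B3LYP-D3(BJ)/def2-SVP has -30.6 kcal/mol, 0.2 kcal/mol away, inside the margin.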